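On seeing `CCC(N)N` and `C=N`, the forecaster thought of a group transfer around a ring of six reacting atoms. In labelled form the reaction reads `C[CH2:8][CH:4](N)[NH2:6].[NH:9]=[CH2:7]>>[H]/[N:6]=[CH:4]\N.C[CH2:8][CH2:7][NH2:9]`.

What must change can be read from the drawings. C8-C7 forms and H6-N9 forms. C4-C8 breaks and N6-H6 breaks. C4-N6 rises to a double bond, and C7-N9 drops to a single bond. The products are `[H]/N=C\N` and `CCCN`.

How high would the barrier be? The forecaster reasoned that C8 is a saturated carbon with no pi system of its own to help it change partners. It reasoned that breaking a carbon-carbon sigma bond in this manner should be costly. The forecaster thought that the second amino group on C4 would stabilise the character developing there, and that N9 should accept the proton readily. Both features were expected to soften the cost only in part.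

What should the saddle point look like? The forecaster pictured C8 between C4 and C7, with C4-C8 expected to be strongly stretched. It reasoned that the proton would be ahead of the heavy atoms, so that H6 should already sit close to N9. The forecaster judged that a carbon placed evenly between its two partners and a somewhat advanced proton should give a central transition state.

Bond orders (Wiberg, IAO basis) and IAO charges are ours, at B3LYP-D3(BJ)/def2-SVP on the geometries of the RGD1 data set. The saddle point and the energies are that set's own: electronic energies at B3LYP-D3/TZVP in the gas phase, each side as the set optimised it, each molecule on its own. The set assigned the saddle point to this reaction with a trained classifier, and it reports no path followed from it at a DFT level.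

Where does the breaking carbon-carbon bond stand? The optimised saddle point has a C4-C8 distance of 2.64 Å at the transition state, with a bond order of 0.19 for C4-C8. The forecast of 2.15 Å for C4-C8 came out 0.49 Å too short.

Where is the new carbon-carbon contact? The same structure shows a C8-C7 distance of 2.37 Å and a bond order of 0.37 for C8-C7.

Where is the hydrogen? The calculation finds an N6-H6 distance of 1.09 Å and an H6-N9 distance of 1.58 Å. On the second of these distances, the forecast of 1.15 Å for H6-N9 came out 0.43 Å too short. In bond orders, the bond order of N6-H6 at the transition state, 0.66, is larger than that of C4-C8, 0.19.

How far has each bond come? On the two carbon-carbon bonds: C4-C8 has made 80% of its change in bond order at the transition state, and C8-C7 has made 37% of its change in bond order. On the two bonds to H6: N6-H6 has made 29% of its change in bond order, and H6-N9 has made 25% of its change in bond order. C4-C8 is further along than H6-N9 at the transition state. The forecaster's guess that the proton would be ahead of the heavy atoms does not hold. On average the four forming and breaking bonds stand at 43% of their change in bond order at the transition state, and the structure carries a synchronicity of 0.71 at the transition state. As to its position, the blind forecast that the transition state would be central holds: the transition state is central.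

What of the energies? Between the two sides the computed result is a reaction energy of -12.1 kcal/mol. The back reaction meets a reverse barrier above the separate products that comes to 70.5 kcal/mol. In the forward direction there is a barrier above the separate reactants that comes to 58.4 kcal/mol. The blind forecast of 60.0 kcal/mol for the barrier came out 1.6 kcal/mol too high, which counts as a hit.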